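`[C-:4]#[O+:5].N[N:1](O)[CH:9]=O`

Let me look at what sits around the reacting atoms. N1 carries three groups: an amino group, a hydroxy group and a formyl group, joined through its carbon C9. C9 keeps its hydrogen and its oxygen. The other partner is carbon monoxide, with C4 triple-bonded to O5. The step as drawn is `[C-:4]#[O+:5].N[N:1](O)[CH:9]=O>>N[N:1](O)[C:4](=[O:5])[CH:9]=O`.

I read it atom by atom. On the right, C4 stands between N1 and C9. So C4-C9 forms, N1-C4 forms, and N1-C9 breaks. Two bonds form and one breaks. C4-O5 is drawn triple on the left and double on the right. The carbon of carbon monoxide has ended up as a carbonyl carbon between the nitrogen and the formyl carbon.

Now the saddle point. It was optimised at B3LYP-D3(BJ)/def2-SVP in the gas phase, and so were the minima on both sides. At the saddle point, three of the four labelled atoms form a ring: N1, C4 and C9. C4-O5 is the changing bond that lies outside it. Every other level I use is a single point on those structures.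

I have three questions. How high is the barrier at the geometry's own level? What does each other level give for the same structures? How far is each of those numbers from the first one?

I need the convention for the energies. Energies are given in electronic energy at B3LYP-D3(BJ)/def2-SVP in the gas phase, unless something else is named, and a barrier is counted from the separated molecules. For the geometry's own level, the calculation finds a 48.6 kcal/mol barrier in electronic energy above the separated molecules at B3LYP-D3(BJ)/def2-SVP in the gas phase.

I take the other levels one at a time, beginning with the one that shares the basis set of the geometry's level. That single point comes out at a 51.5 kcal/mol barrier in electronic energy above the separated molecules at B3LYP/def2-SVP//B3LYP-D3(BJ)/def2-SVP in the gas phase. The next functional, on a new basis set, gives a 55.9 kcal/mol barrier in electronic energy above the separated molecules at M06-2X/def2-TZVP//B3LYP-D3(BJ)/def2-SVP in the gas phase. I finish with the remaining functional on that same basis set, and its single point yields a 55.8 kcal/mol barrier in electronic energy above the separated molecules at ωB97M-V/def2-TZVP//B3LYP-D3(BJ)/def2-SVP in the gas phase.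

Now the shifts against the geometry's own level, and I keep the same sequence. Going from B3LYP-D3(BJ)/def2-SVP to B3LYP/def2-SVP//B3LYP-D3(BJ)/def2-SVP, in electronic energy in the gas phase, raises the barrier, counted from the separated molecules, by 2.8 kcal/mol. On to the second single point: going from B3LYP-D3(BJ)/def2-SVP to M06-2X/def2-TZVP//B3LYP-D3(BJ)/def2-SVP, in electronic energy in the gas phase, raises the barrier, counted from the separated molecules, by 7.2 kcal/mol. And for the third, going from B3LYP-D3(BJ)/def2-SVP to ωB97M-V/def2-TZVP//B3LYP-D3(BJ)/def2-SVP, in electronic energy in the gas phase, raises the barrier, counted from the separated molecules, by 7.2 kcal/mol.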